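I start with what is drawn. The reactant is `[CH2:6]=[CH:7][CH2:3][O:9][C:5](=[CH2:8])C1CCCC1`. O9 links two pieces. On one side it holds C5, and C5 carries a cyclopentyl ring and a double bond to the methylene end C8. On the other side it holds the methylene C3, and C3 is joined to C7, which has a double bond to the methylene end C6. The product is `[CH2:3]=[CH:7][CH2:6][CH2:8][C:5](=[O:9])C1CCCC1`. I commit to the bookkeeping. C8-C6 forms. O9-C3 breaks. C5-O9 rises to a double bond, and C3-C7 rises to a double bond. C8-C5 drops to a single bond, and C7-C6 drops to a single bond. The reacting atoms C5, O9, C3, C7, C6 and C8 close a ring of six atoms at the saddle point, and its shape is a boat.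

How high, and how much energy comes out? The forecaster reasoned that a carbon-oxygen double bond replaces a carbon-carbon double bond. It reasoned that a weak carbon-oxygen single bond is traded for a carbon-carbon single bond, so the reaction energy should be strongly negative. The forecaster thought that the cyclopentyl ring is an alkyl spectator that would slightly stabilise the ketone. For the climb, the forecaster assumed a chair as the usual route for such a rearrangement. It reasoned that the boat eclipses the two fragments and adds repulsion between the central carbons, so the boat should cost more than the chair. The forecaster judged that the ring on C5 would not reverse that order.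

Now I need a convention: energies are given in electronic energy at ωB97M-V/def2-TZVP//B3LYP-D3(BJ)/def2-SVP in the gas phase, unless something else is named, and a barrier is counted from the reactant at its lowest located minimum. For this boat the calculation finds a 36.8 kcal/mol barrier in electronic energy above the reactant at its lowest located minimum at ωB97M-V/def2-TZVP//B3LYP-D3(BJ)/def2-SVP in the gas phase. The blind forecast of 34.0 kcal/mol for the barrier in electronic energy above the reactant at its lowest located minimum at ωB97M-V/def2-TZVP//B3LYP-D3(BJ)/def2-SVP in the gas phase lies 2.8 kcal/mol under the calculated value. The product side comes out with a -21.3 kcal/mol reaction energy in electronic energy between the separate, relaxed molecules of the two sides at ωB97M-V/def2-TZVP//B3LYP-D3(BJ)/def2-SVP in the gas phase. On that second quantity, the blind forecast of -22.0 kcal/mol for the reaction energy in electronic energy between the separate, relaxed molecules of the two sides at ωB97M-V/def2-TZVP//B3LYP-D3(BJ)/def2-SVP in the gas phase lies 0.7 kcal/mol under the calculated value and counts as a hit.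

Next question: from where do I count? The same saddle point also has a 36.3 kcal/mol barrier in electronic energy above the minimum at the reactant end of the path at ωB97M-V/def2-TZVP//B3LYP-D3(BJ)/def2-SVP in the gas phase.

Then the level. I keep the geometries and swap the method: with the saddle point and the minima on both sides kept as optimised at B3LYP-D3(BJ)/def2-SVP, the barrier in electronic energy above the reactant at its lowest located minimum in the gas phase comes to 30.5 kcal/mol at B3LYP-D3(BJ)/def2-SVP, 29.6 kcal/mol at B3LYP-D3(BJ)/def2-TZVP, 37.8 kcal/mol at M06-2X/def2-TZVP, 33.7 kcal/mol at PBE0-D3(BJ)/def2-SVP and 36.8 kcal/mol at ωB97M-V/def2-TZVP. Against the geometry's own level I take the shifts one by one. In electronic energy in the gas phase, the change from B3LYP-D3(BJ)/def2-SVP to B3LYP-D3(BJ)/def2-TZVP//B3LYP-D3(BJ)/def2-SVP moves the barrier, counted from the reactant at its lowest located minimum, by 0.9 kcal/mol, which counts as about the same. In electronic energy in the gas phase, the change from B3LYP-D3(BJ)/def2-SVP to PBE0-D3(BJ)/def2-SVP//B3LYP-D3(BJ)/def2-SVP raises the barrier, counted from the reactant at its lowest located minimum, by 3.2 kcal/mol. In electronic energy in the gas phase, the change from B3LYP-D3(BJ)/def2-SVP to M06-2X/def2-TZVP//B3LYP-D3(BJ)/def2-SVP raises the barrier, counted from the reactant at its lowest located minimum, by 7.3 kcal/mol.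

The medium remains. Going from the gas phase to the SMD (solvation model based on density) continuum model of toluene at B3LYP-D3(BJ)/def2-SVP, in electronic energy, moves the barrier, counted from the reactant at its lowest located minimum, by 0.5 kcal/mol, which counts as about the same. Going from the gas phase to the SMD (solvation model based on density) continuum model of acetonitrile at B3LYP-D3(BJ)/def2-SVP, in electronic energy, moves the barrier, counted from the reactant at its lowest located minimum, by 0.9 kcal/mol, which counts as about the same.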